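`CO[C@@:10]12[CH:2]=[CH:4][C@@H:1]([C:5](=O)[O:3]1)[CH:8]=[C:6]2C(F)(F)F>>CO[c:10]1[cH:2][cH:4][cH:1][cH:8][c:6]1C(F)(F)F.O=[C:5]=[O:3]`

`O=[C:5]1[C@H:1]2[CH:4]=[CH:2][C@@:10](C(F)(F)F)([O:3]1)[C:6](C(F)(F)F)=[CH:8]2>>O=[C:5]=[O:3].FC(F)(F)[c:10]1[cH:2][cH:4][cH:1][cH:8][c:6]1C(F)(F)F`

One class holds both reactions shown: taken from left to right as drawn, either one is a retro-Diels-Alder loss of carbon dioxide from the bicyclic adduct of a 2-pyrone and an alkyne.

Notes to self, the drawing only. Same in both: one bicyclic molecule on the left-hand side, with C1 and C10 as bridgeheads and three two-atom bridges between them. These are C4 and C2, double-bonded; C8 and C6, double-bonded, with a trifluoromethyl group on C6; and the ester bridge, with C5 on C1 and O3 on C10. C5 also carries its carbonyl oxygen. The right-hand side holds two molecules: carbon dioxide, made of C5, O3 and that carbonyl oxygen, and a benzene ring of the six carbons C10, C2, C4, C1, C8 and C6.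

What changes, for both members at once. Two bonds break: C1-C5 and C10-O3. In carbon dioxide, O3-C5 rises to a double bond. No two atoms are bonded on the right that were unbonded on the left. In the ring, C1-C4, C1-C8, C2-C10 and C10-C6, single bonds on the left, gain double-bond character, and C4-C2 and C8-C6, double bonds on the left, become bonds of the benzene ring.

The changed group is the one on C10: a methoxy group in the methoxy member, a second trifluoromethyl group in the trifluoromethyl member. It sits directly on an atom whose bonds change. On the left-hand side C10 is the bridgehead that holds O3; on the right-hand side it is a ring carbon next to C6.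

Structures are not part of the comparison: reactants and products are those optimised at B3LYP-D3(BJ)/def2-SVP for both levels; for both members the reaction energy is taken between the separate, relaxed molecules of the two sides, right-hand side less left-hand side; the reaction energies compared are electronic ones, for the gas phase; reaction energies are ranked with their signs, the more negative being the lower, and not ranked at 1.0 kcal/mol or less apart.

The methoxy member has a reaction energy of -53.6 kcal/mol at B3LYP/def2-SVP, the trifluoromethyl member one of -55.8 kcal/mol; the difference comes to 2.2 kcal/mol, and the lower value belongs to the trifluoromethyl member.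

The reaction energies at B3LYP-D3(BJ)/def2-SVP are -47.8 kcal/mol (the methoxy member) and -49.9 kcal/mol (the trifluoromethyl member), so that the trifluoromethyl member lies 2.1 kcal/mol lower.

Subtracting the methoxy member's reaction energy from the trifluoromethyl member's gives the energy of a formal exchange: the trifluoromethyl member's reaction forwards, the methoxy member's backwards.

The step from B3LYP/def2-SVP to B3LYP-D3(BJ)/def2-SVP changes the reaction energy of the methoxy member by +5.8 kcal/mol and that of the trifluoromethyl member by +5.9 kcal/mol; that takes the difference from -2.2 kcal/mol to -2.1 kcal/mol: a change of 0.1 kcal/mol.

The count for this class covers 326 pairs built from 245 reactions: the median shift of a reaction energy is 5.8 kcal/mol in size, the median change of a difference 0.2 kcal/mol; eight in ten differences change by 0.4 kcal/mol or less; for the 248 pairs that can be ranked at B3LYP/def2-SVP, the ranking at B3LYP-D3(BJ)/def2-SVP is the same in 236, reversed in none and too close to call in 12; this pair was itself counted.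

For one more pair from the class, take the difference as it stands at B3LYP/def2-SVP and use that value at B3LYP-D3(BJ)/def2-SVP: eight pairs out of ten stay within 0.4 kcal/mol; the ranking is kept in 236 of 248 ranked pairs; single reaction energies are shifted at least twice as much, 5.8 kcal/mol against 0.2 kcal/mol in the median; the 0.4 kcal/mol reflects how the differences scatter, not how accurate either level is.

Held against that rule, this pair's difference changes by 0.1 kcal/mol, within the rule's 0.4 kcal/mol; at B3LYP/def2-SVP as at B3LYP-D3(BJ)/def2-SVP, the lower reaction energy belongs to the trifluoromethyl member.

How often such an estimate holds was counted on some computed cases of the class; for further cases it may hold less often.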